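At the reactant end of the path, no bond has yet started to change in the reaction `CC(C)O[C:8](=[O:10])[CH:7]=[C:3]=[O:9].[CH:1]#[CH:6]>>CC(C)O[c:8]1[o:10][cH:1][cH:6][c:3](=[O:9])[cH:7]1`. The step drawn here, read from left to right, is a [4+2] cycloaddition of an alpha-oxoketene with an alkyne to a 4H-pyran-4-one.

The alpha-oxoketene `CC(C)O[C:8](=[O:10])[CH:7]=[C:3]=[O:9]` is an open chain. Its ketene end is C3, double-bonded to O9 on one side and to C7 on the other. C7 carries one hydrogen and links C3 to C8. C8 is the carbon of an ester group: it holds the carbonyl oxygen O10 by a double bond and an isopropoxy group by a single bond through that group's oxygen. The four atoms O10, C8, C7 and C3 thus form the chain that takes up the alkyne, with O10 and C3 at its two ends. The alkyne `[CH:1]#[CH:6]` consists of two carbons, C1 and C6, joined by a triple bond, each carrying one hydrogen and no other group.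

Two bonds form. O10-C1 is a new bond between the carbonyl oxygen and one alkyne carbon, and C3-C6 is a new bond between the ketene carbon and the other alkyne carbon. No bond breaks in this step. C1-C6 drops to a double bond. O10-C8 drops to a single bond, and C7-C3 drops to a single bond as well. C8-C7 rises to a double bond.

The product `CC(C)O[c:8]1[cH:7][c:3](=[O:9])[cH:6][cH:1][o:10]1` contains a ring of six atoms, running O10, C1, C6, C3, C7, C8 and back to O10. The former carbonyl oxygen O10 is now a ring oxygen. O9 stays on C3 as a carbonyl oxygen outside the ring, and the isopropoxy group stays on C8. C1, C6 and C7 each keep their one hydrogen. Of the atoms that gain a new bond, O10 is attached to C8, the carbon bearing the isopropoxy group, while C3 bears O9 and is attached to C7. C1 and C6 bear hydrogen alone.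

A bond's progress is the share made of its change in Wiberg bond order from end to end of the path; the energies, electronic, in the gas phase, at B3LYP-D3(BJ)/def2-SVP, count from the complex of the two partners. 21.8 kcal/mol is the barrier, -44.8 kcal/mol the reaction energy. At the saddle point O10-C1 measures 2.17 Å (bond order 0.19) and C3-C6 measures 2.08 Å (bond order 0.34). There the two forming bonds have come 25% of their way on the mean; in its class, 102 steps computed alike, the median is 24% and eight of ten lie between 15% and 27%: this step lies inside that span. Up to a reaction energy of -58.8 kcal/mol, their median, these steps make up the more downhill half, with saddle points at a median of 21%; the other half at 26%: in this class the bonds have come less far at the saddle points of the more downhill steps; this step is of the less downhill half. Taken class by class, 116 classes computed alike: the classes' saddle points lie at a median of 27% in the third with the most downhill median reaction energies (-107.7 kcal/mol to -31.9 kcal/mol), 40% in the middle third, 51% in the third at the uphill end (-6.0 kcal/mol to +37.8 kcal/mol); this step's class, at -58.8 kcal/mol, belongs to the first third; for related steps textbooks know this direction, the more downhill the earlier the saddle point, as the Hammond postulate. Over the steps of this step's class the bond in O10-C1's place is the further along at the saddle point in 0 of every 100, the one in C3-C6's place in 81; in 19 the two are level or no call can be made; for this step no call can be made. In this step's class the bonds have come within 9 points of the class's median in eight of ten or more of the steps: so much to allow for on a next step of the class; less far the more downhill that next step is.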